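How high is the barrier on each of the two routes by which this ring sheds sulfur dioxide, and what separates the two transition states?

Let us start with what the drawing tells us, before any energy comes in. The starting structure is `O=S1(=O)CC=C[C@@H]1Cc1ccccc1`, a ring of five atoms. In the labelled form, `O=[S:2]1(=O)[CH2:9][CH:7]=[CH:1][C@@H:3]1Cc1ccccc1`, the sulfur is S2, and its two ring neighbours are C3 and C9. Sulfur also carries two oxygens. C3 carries the benzyl group and one hydrogen. C9 is a plain methylene, with two hydrogens and no substituent. Between them lie C1 and C7, joined by the ring's double bond, with C1 next to C3 and C7 next to C9. Each carbon attached to sulfur therefore stands beside one end of that double bond.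

Now the bonds. S2 has to leave with both its oxygens, so C3-S2 and C9-S2 both break. The four carbons stay behind as a chain. C7-C1 drops to a single bond, while C9-C7 and C1-C3 each rise to a double bond.

That gives one set of bond changes and two possible products. C1-C3 carries the benzyl group at its C3 end, and this double bond can come out as the Z-alkene or as the E-alkene. The Z-alkene path is `O=[S:2]1(=O)[CH2:9][CH:7]=[CH:1][C@@H:3]1Cc1ccccc1>>O=[S:2]=O.c1ccc(C/[CH:3]=[CH:1]\[CH:7]=[CH2:9])cc1`, and its diene is `[CH2:9]=[CH:7]/[CH:1]=[CH:3]\Cc1ccccc1`. The E-alkene path gives the diene `[CH2:9]=[CH:7]/[CH:1]=[CH:3]/Cc1ccccc1`. The bonds that change are the same on both paths. The two differ in the geometry about C1-C3 in the product.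

What should one expect from this? The forecaster reasoned that the electronic demands would be identical on the two paths. It reasoned that the difference would arise in the transition state. The forecaster pictured the benzyl group swinging outward on the way to the E-alkene and inward on the way to the Z-alkene. The inward swing should carry the benzylic carbon toward a hydrogen on C9 and toward the departing sulfur dioxide. That motion should carry a clear penalty, and the outward swing should carry none. The forecaster expected that the E-alkene path would have the lower barrier. It guessed a definite gap between the two as well.

One convention before the heights: the level is ωB97M-V/def2-TZVP//B3LYP-D3(BJ)/def2-SVP in the gas phase and the energies are given in electronic energy, unless something else is named; a barrier is counted from the reactant at its lowest located minimum. Now the two barriers: the blind forecast that the E-alkene path would have the lower barrier holds: the barrier in electronic energy above the reactant at its lowest located minimum at ωB97M-V/def2-TZVP//B3LYP-D3(BJ)/def2-SVP in the gas phase on the E-alkene path, 31.7 kcal/mol, is lower than that on the Z-alkene path, 38.2 kcal/mol. The blind forecast of 4.0 kcal/mol for the gap by which the E-alkene path would lie below the other, both barriers taken in electronic energy above the reactant at its lowest located minimum at ωB97M-V/def2-TZVP//B3LYP-D3(BJ)/def2-SVP in the gas phase, came out 2.5 kcal/mol too small. The E-alkene path is favoured over the Z-alkene path, of the paths computed, and the barrier in electronic energy above the reactant at its lowest located minimum at ωB97M-V/def2-TZVP//B3LYP-D3(BJ)/def2-SVP in the gas phase of the Z-alkene path lies 6.5 kcal/mol above that of the E-alkene path.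

How do the two product sides compare? The reaction energy in electronic energy between the separate, relaxed molecules of the two sides at ωB97M-V/def2-TZVP//B3LYP-D3(BJ)/def2-SVP in the gas phase on the E-alkene path, 16.4 kcal/mol, is lower than that on the Z-alkene path, 17.9 kcal/mol.

Next, what do the transition states look like? We follow the two breaking bonds, C3-S2 and C9-S2, on each path. The bond orders are of Wiberg's kind, in the IAO basis, at B3LYP-D3(BJ)/def2-SVP. The transition state is central in both paths. On the Z-alkene path, C3-S2 and C9-S2 are about equally far along at the Z-alkene transition state. Taking the two paths side by side, the two paths are about the same in the mean share of their change in bond order that the two breaking bonds have made and the share of its change in bond order that C3-S2 has made, all at the transition state. The difference shows up at the methylene end of the ring: the share of its change in bond order that C9-S2 has made at the E-alkene transition state, 48%, is smaller than that at the Z-alkene transition state, 54%. Synchronicity gives a second comparison: the synchronicity at the E-alkene transition state, 0.89, is smaller than that at the Z-alkene transition state, 0.98.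

A second pair of barriers stands beside these: the barrier in electronic energy above the reactant at its lowest located minimum at B3LYP-D3(BJ)/def2-SVP in the gas phase on the Z-alkene path, 25.0 kcal/mol, is higher than that on the E-alkene path, 19.4 kcal/mol.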